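`Clc1ccccc1[N:1]=[C:10]=[N:6]c1ccccc1Cl.[O:2]=[CH:4][OH:9]`

The carbodiimide's central carbon, C10, stands between N1 and N6 with a double bond to each, and each of those nitrogens carries a phenyl ring with a chlorine on the ortho position. Formic acid brings C4, which bears the carbonyl oxygen O2, the hydroxyl oxygen O9 with H9 on it, and one hydrogen of its own. Drawn out, the reaction is `Clc1ccccc1[N:1]=[C:10]=[N:6]c1ccccc1Cl.[O:2]=[CH:4][OH:9]>>Clc1ccccc1[NH:1]/[C:10](=[N:6]/c1ccccc1Cl)[O:2][CH:4]=[O:9]`.

As drawn, from left to right, this step is an addition of a carboxylic acid to a carbodiimide over a ring of six, giving the O-acylisourea.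

The two halves of the carbodiimide are drawn alike, and N1 is the nitrogen that takes the acid's hydrogen here. The hydroxyl group gives up H9: O9-H9 breaks and N1-H9 forms. The oxygen that ends up on the central carbon is the acid's carbonyl oxygen, O2, and the hydroxyl oxygen stays off that carbon: C10-O2 forms. Within the acid, O2-C4 drops to a single bond and C4-O9 rises to a double bond. On the carbodiimide side, N1-C10 drops to a single bond. In the product, C10 bears three heteroatoms, O2, N1 and N6; N1 is a secondary nitrogen holding the former H9, C10 and its aryl ring; and O9 is the carbonyl oxygen of a formate group on O2.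

The geometries come from B3LYP-D3(BJ)/def2-SVP; the barriers, electronic energies in the gas phase, count from the separated molecules. This step's barrier is 11.6 kcal/mol at M06-2X/def2-TZVP and 10.9 kcal/mol at ωB97M-V/def2-TZVP: it moves by -0.7 kcal/mol. Its class, 53 steps computed alike, has a median of -1.3 kcal/mol for that change, with eight of ten from -1.7 kcal/mol to -1.0 kcal/mol: this step lies over the upper end of that span. The ωB97M-V/def2-TZVP barrier of a next step computed alike is estimated from its M06-2X/def2-TZVP barrier by adding the class's median, and 0.4 kcal/mol is the allowance: it held in eight of ten or more of these steps. Before anything is added, this step's two barriers stand 0.7 kcal/mol apart; counting the median in, the sum is 10.3 kcal/mol, the distance 0.6 kcal/mol: outside the allowance. The 53 steps counted include this step.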